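`C[c:6]1[n:2][n:4](-c2c(F)c(F)c(F)c(F)c2F)[c:5](=O)[o:1]1>>C[C:6]#[N+:2][N-:4]c1c(F)c(F)c(F)c(F)c1F.O=[C:5]=[O:1]`

`C[c:6]1[n:2][n:4](-c2ccc(Cl)cc2)[c:5](=O)[o:1]1>>C[C:6]#[N+:2][N-:4]c1ccc(Cl)cc1.O=[C:5]=[O:1]`

Read from left to right, both reactions drawn here are of one class: each is a loss of carbon dioxide from a 1,3,4-oxadiazol-2(3H)-one to a nitrile imine.

The single change between the two structures is the aryl group on N4: the pentafluorophenyl member carries a benzene ring with fluorine on all five free positions, and the 4-chlorophenyl member carries a benzene ring with one chlorine in the para position and hydrogen on the other four free positions. Each reactant is built on the same five-membered ring, closed through O1, C5, N4, N2 and C6. C5 carries an exocyclic carbonyl oxygen, C6 carries a methyl group, and N2 carries no substituent. Two ring bonds break in each reaction, C6-O1 and N4-C5, and no bond forms between atoms that were unbonded in the reactant. The ring therefore comes apart into two fragments. One fragment holds C5, O1 and the carbonyl oxygen: this is carbon dioxide, and C5-O1 rises to a double bond in it. The other fragment is an open chain of C6, N2 and N4, the nitrile imine. C6-N2 is drawn as a triple bond in this product, with a positive formal charge on N2 and a negative formal charge on N4. The varied group stays bonded to N4, and N4 is an atom that loses a bond, which places the change directly on a reacting atom.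

No structure is optimised anew for either level: the geometries are those of B3LYP-D3(BJ)/def2-SVP; the zero of both barriers is the reactant at its lowest located minimum; two barriers that lie 1.0 kcal/mol or less apart count as too close to call; the kind of energy and the medium stay the same throughout: electronic energy, in the gas phase. At B3LYP-D3(BJ)/def2-SVP the calculation gives 50.9 kcal/mol for the pentafluorophenyl member and 54.1 kcal/mol for the 4-chlorophenyl member, a gap of 3.2 kcal/mol with the pentafluorophenyl member as the lower. At ωB97M-V/def2-TZVP one finds a barrier of 56.4 kcal/mol for the pentafluorophenyl member and of 59.8 kcal/mol for the 4-chlorophenyl member: the pentafluorophenyl member has the lower barrier, by 3.4 kcal/mol. Set against B3LYP-D3(BJ)/def2-SVP, ωB97M-V/def2-TZVP moves the pentafluorophenyl member's barrier by +5.5 kcal/mol and the 4-chlorophenyl member's by +5.7 kcal/mol; with its sign, as the 4-chlorophenyl member's barrier less the pentafluorophenyl member's, the gap reads +3.2 kcal/mol and then +3.4 kcal/mol: a move of 0.2 kcal/mol. For the 86 pairs counted in this class, which 41 reactions make up, by size, the median move is 5.6 kcal/mol for a barrier and 0.1 kcal/mol for a gap, and eight gaps of ten move by 0.8 kcal/mol or less; 29 of the pairs have a gap that is called at B3LYP-D3(BJ)/def2-SVP: at ωB97M-V/def2-TZVP the order is kept in 28 of these, turned round in none and too close to call in 1; this pair is among those counted. If a further pair of this class is in question, the gap at ωB97M-V/def2-TZVP is estimated as the gap at B3LYP-D3(BJ)/def2-SVP, plus or minus 0.8 kcal/mol in eight cases of ten; a barrier by itself moves by 5.6 kcal/mol in the median, at least twice as far as a gap (0.1 kcal/mol); these numbers leave aside how near either level comes to the truth. Worked on this pair: a move of 0.2 kcal/mol, within the allowance of 0.8 kcal/mol; the order of the two holds, with the pentafluorophenyl member the lower at B3LYP-D3(BJ)/def2-SVP as at ωB97M-V/def2-TZVP.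

How often such an estimate holds was counted on some computed cases of the class; for further cases it may hold less often.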